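`COC(=O)[C:9](S(C)(=O)=O)=[N+:6]=[N-:5].Cl[C:7]#[CH:8]`

Notes to self on this step, for when I come back to it. The ring to keep in mind has five atoms: C9, N6, N5, C8 and C7, and the bonds that change lie on it. The reaction as drawn is `COC(=O)[C:9](S(C)(=O)=O)=[N+:6]=[N-:5].Cl[C:7]#[CH:8]>>COC(=O)[C@:9]1(S(C)(=O)=O)[N:6]=[N:5][CH:8]=[C:7]1Cl`. As drawn, from left to right, this step is a 1,3-dipolar cycloaddition of a diazo compound to an alkyne.

Reading the left side: C9 carries the ester group and the methylsulfonyl group and is double-bonded to N6. N6 holds a formal plus charge, and N5, at the end of the chain, a formal minus charge. In the alkyne, C7 carries the chlorine, C8 carries the hydrogen, and C7-C8 is drawn as a triple bond. Two bonds form: C9-C7 and N5-C8. These join the ends of the chain C9, N6, N5 to the two alkyne carbons, so a ring closes. In the drawn product C9-N6 drops to a single bond, C7-C8 is a double bond, N6 and N5 are joined by a double bond, and the ring carries no formal charges. C9 has four neighbours there: the ester carbon, the sulfur, N6 and C7. At the transition state the carbonyl group on C9 is s-trans, its oxygen on the side of its bond to C9 away from the double bond C9-N6.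

Conventions for everything below: the setting, unless another is named: electronic energy, B3LYP-D3(BJ)/def2-SVP, the gas phase, with a barrier measured from the complex of the two partners. Also, by bond order is meant the Wiberg bond order in the IAO basis, by charge the IAO charge.

The atoms to watch are C9 with C7, and N5 with C8. 24% of the way along the stretch of the path in which the bonds change, the electronic energy at B3LYP-D3(BJ)/def2-SVP in the gas phase lies 23.1 kcal/mol above the complex of the two partners; C9-C7 measures 2.39 Å (bond order 0.19), N5-C8 measures 2.28 Å (0.20).

Where does the transition state lie? 33% of the stretch of the path in which the bonds change lies before the transition state. The saddle point carries a barrier that comes to 24.3 kcal/mol in electronic energy above the complex of the two partners at B3LYP-D3(BJ)/def2-SVP in the gas phase. The calculation also offers a barrier that comes to 28.2 kcal/mol in electronic energy above the complex of the two partners at ωB97M-V/def2-TZVP//B3LYP-D3(BJ)/def2-SVP in the gas phase.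

How far have the two forming bonds come at that saddle point? The two forming bonds have made 28% of their change in bond order at the transition state, on average: by that measure (under 40% early, over 60% late) it is early; where it lies on the way, in per cent of the stretch, is another measure.

Do C9-C7 and N5-C8 change together, or one after the other? Along the path C9-C7 and N5-C8 change together. The path has a single stage.

Then C9 with C7 and N5 with C8 once again. 77% of the way along the stretch of the path in which the bonds change, the electronic energy at B3LYP-D3(BJ)/def2-SVP in the gas phase lies 8.2 kcal/mol below the complex of the two partners; C9-C7 measures 1.78 Å (bond order 0.83), N5-C8 measures 1.75 Å (0.85). At 77% of that stretch the path is not yet at its end: the energy there lies 33.6 kcal/mol above the minimum at the product end of the path. The calculation gives a -41.8 kcal/mol reaction energy in electronic energy between the minima at the two ends of the path at B3LYP-D3(BJ)/def2-SVP in the gas phase.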